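The forecaster could see the structures and the bonds that change, and it could see no number of the calculation. The step as drawn is `c1(C(N)=O)ccn(c1/[NH+:5]=[C:6](\C)c1ccc(cc1)F)[C@H]1O[C@H](CO)[C@H]([C@H]1O)O.[cH:3]1[c:1](C)[nH:2]cc1.c1cc(OP(=O)(Oc2ccccc2)[O-])ccc1>>[NH+:2]1C=C[C@@H:3]([C:1]=1C)[C@:6](C)([NH:5]c1c(ccn1[C@H]1O[C@H](CO)[C@@H](O)[C@H]1O)C(=O)N)c1ccc(F)cc1.c1c(cccc1)OP(Oc1ccccc1)([O-])=O`. What happens here is an addition of an indole or pyrrole to an iminium ion, with a phosphate beside both.

In the substrate C6 carries a methyl group and a fluorophenyl ring and is double-bonded to N5, which bears the positive charge. In the pyrrole C1 bears the methyl group and C3 is its neighbour in the ring. The new bond is C6-C3, C6-N5 turns into a single bond, C3-C1 becomes a single bond and C1-N2 rises to a double bond. The diphenyl phosphate stands unchanged on both sides.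

What should set the height of the barrier? The forecaster reasoned that the fluorophenyl ring would stabilize the charge at C6. It reasoned that the ring on N5 would soften the electrophile further. The forecaster argued that the phosphate should hold the proton on N5 tightly and weaken the iminium character of the substrate. It thought that attack at C3 would give a less delocalized cation than attack at a ring carbon next to nitrogen.

How long should the forming bond be? The forecaster assumed that the ring would get nothing back in this step because no proton would leave. It concluded that the transition state should be fairly late. It judged the forming C6-C3 distance to be typical of a cationic electrophile meeting an arene. The forecaster concluded with one figure for the barrier and one for that distance.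

How large is the barrier? Behind both energies and geometries stands OrbMol v2 (a neural network potential). Throughout, the zero is the minimum at the start of the path, in gas-phase electronic energy, if nothing else is said; at the reactant end the molecules lie together as one complex. For this step the calculation arrives at a 26.3 kcal/mol barrier. The blind guess of 17.0 kcal/mol for the barrier ended up 9.3 kcal/mol too low. The path was traced from one initial conformer.

What of the product side? For the step as a whole the calculation reports a reaction energy of 17.4 kcal/mol, from the first minimum to the last, where the products lie together as an ion pair.

Now the bonds at the saddle point. The bond orders are Wiberg's, from GFN2-xTB. The computed structure shows C6-C3 with a bond order of 0.48 in the transition structure, beside C6-N5 with a bond order of 1.22. In the pyrrole ring it shows C3-C1 with a bond order of 1.18, beside C1-N2 with a bond order of 1.46.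

And the length of the new bond? The calculation yields a C6-C3 distance of 1.57 Å at the end of the path, and beside it a C6-C3 distance of 1.97 Å in the transition structure. The forecast of 2.05 Å for C6-C3 was 0.08 Å too long. The potential was trained to match ωB97M-V/def2-TZVPD. The energy of the saddle point was raised by four tenths of a kcal/mol, to match DFT on like steps.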